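`COC(=O)[C:7]#[N+:5][N-:6]C.CC(=O)[N:3]=[C:9]=[S:8]`

Bonds to make: C7-N3 and N6-C9, in `COC(=O)[C:7]#[N+:5][N-:6]C.CC(=O)[N:3]=[C:9]=[S:8]>>COC(=O)[c:7]1[n:5][n:6](C)[c:9](=[S:8])[n:3]1C(C)=O`. In the first partner C7 carries the ester group and N6 the methyl group; in the second, N3 carries the acetyl group and C9 carries S8. C7 is joined to N5, N5 to N6, and N3 to C9, so the chain closes on itself once both new bonds exist. The product holds a five-membered ring, with the sulfur outside it. Computed bond orders also go down along the path at N5-N6, C7-N5, N3-C9 and C9-S8.

As drawn, from left to right, this step is a 1,3-dipolar cycloaddition of a nitrile imine to an isothiocyanate. This way round at the carbon-nitrogen double bond is one of several ways in which these two partners could add: at either double bond of the isothiocyanate group, and either way round at each; calculation alone does not settle which way such partners take in an experiment.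

What I want to pin down here is what "the barrier" means for one saddle point. How high is it, and in which kind of energy? What happens to it from one kind to the next? From which zero is it counted? Where does the step end?

The anchor for everything below: what follows is electronic energy at ωB97M-V/def2-TZVP on geometries from B3LYP-D3(BJ)/def2-SVP in the gas phase, with each barrier counted from the separated molecules, wherever nothing else is named. The bare value is a barrier of 10.5 kcal/mol at ωB97M-V/def2-TZVP//B3LYP-D3(BJ)/def2-SVP in the gas phase, in electronic energy, above the separated molecules. Zero-point energy is the first correction, and with it the calculation has a barrier of 11.2 kcal/mol at ωB97M-V/def2-TZVP//B3LYP-D3(BJ)/def2-SVP in the gas phase, in electronic energy with zero-point energy, above the separated molecules. The enthalpy of activation is the difference in enthalpy between the transition state and the reactants at a given temperature, with vibrational zero-point and thermal energy included. For this step the entry is a barrier of 10.9 kcal/mol at ωB97M-V/def2-TZVP//B3LYP-D3(BJ)/def2-SVP in the gas phase, in enthalpy, above the separated molecules. The next stop is a barrier of 24.3 kcal/mol at ωB97M-V/def2-TZVP//B3LYP-D3(BJ)/def2-SVP in the gas phase, in free energy (harmonic, 1 atm), above the separated molecules. The treatment of the low modes is the next knob, and it gives a barrier of 25.2 kcal/mol at ωB97M-V/def2-TZVP//B3LYP-D3(BJ)/def2-SVP in the gas phase, in free energy (low modes after Grimme, 1 atm), above the separated molecules. Last comes the standard state, with a barrier of 22.4 kcal/mol at ωB97M-V/def2-TZVP//B3LYP-D3(BJ)/def2-SVP in the gas phase, in free energy (harmonic, 1 M), above the separated molecules and a barrier of 23.3 kcal/mol at ωB97M-V/def2-TZVP//B3LYP-D3(BJ)/def2-SVP in the gas phase, in free energy (low modes after Grimme, 1 M), above the separated molecules.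

All of those count from the separated molecules. The two partners also form a complex at the reactant end of the path, and that minimum is a starting point of its own. That zero gives a barrier of 17.9 kcal/mol at ωB97M-V/def2-TZVP//B3LYP-D3(BJ)/def2-SVP in the gas phase, in electronic energy, above the complex of the two partners. In free energy the same zero carries a barrier of 18.9 kcal/mol at ωB97M-V/def2-TZVP//B3LYP-D3(BJ)/def2-SVP in the gas phase, in free energy (low modes after Grimme, 1 atm), above the complex of the two partners. How far apart do the two zeros lie? Counted from the complex of the two partners the barrier in electronic energy at B3LYP-D3(BJ)/def2-SVP in the gas phase is 10.0 kcal/mol higher than counted from the separated molecules. Keep basis-set superposition in mind: with a double-zeta basis, partners that sit close use each other's basis functions, so the complex and the saddle point both come out a few kcal/mol too low relative to the separated molecules.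

Last question: where does the step lead? The path has a reaction energy of -65.5 kcal/mol at B3LYP-D3(BJ)/def2-SVP in the gas phase, in electronic energy, between the minima at the two ends of the path. The step shows a reaction energy of -73.1 kcal/mol at ωB97M-V/def2-TZVP//B3LYP-D3(BJ)/def2-SVP in the gas phase, in electronic energy, between the minima at the two ends of the path.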